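As drawn, the diene `[CH2:3]=[CH:6][CH:8]=[CH2:5]` carries only hydrogens on its four carbons, with the methylene ends C3 and C5 outside and C6 and C8 inside. Its partner `CC/[CH:2]=[CH:9]/C=O` has a double bond between C2 and C9. An ethyl group sits on C2, and an aldehyde group sits on C9.

Which bonds must change to reach `CC[C@@H:2]1[CH2:3][CH:6]=[CH:8][CH2:5][C@H:9]1C=O`? C3-C2 forms and C5-C9 forms, and a ring of six carbons is closed in the product. C3-C6, C8-C5 and C2-C9 each drop to a single bond, while C6-C8 rises to a double bond. The ethyl group and the aldehyde group end up on neighbouring ring carbons.

What does the saddle point look like? The optimisation at B3LYP-D3(BJ)/def2-SVP in the gas phase finds the reacting atoms in a ring of six atoms, with the diene s-cis and the approach exo. The minima on both sides come from the same kind of optimisation, and every other level named below is a single point on those structures.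

How high is the climb, and how does the number depend on the level at which it is evaluated? A convention is needed before any energy: unless something else is named, an energy here is an electronic energy at B3LYP-D3(BJ)/def2-SVP in the gas phase, and a barrier is counted from the separated molecules.

What happens on changing to the first of the other two levels? In the calculation, going from B3LYP-D3(BJ)/def2-SVP to M06-2X/6-311+G(d,p)//B3LYP-D3(BJ)/def2-SVP, in electronic energy in the gas phase, raises the barrier, counted from the separated molecules, by 4.0 kcal/mol.

And on changing to the second? Here going from B3LYP-D3(BJ)/def2-SVP to ωB97X-D/6-311+G(d,p)//B3LYP-D3(BJ)/def2-SVP, in electronic energy in the gas phase, raises the barrier, counted from the separated molecules, by 6.0 kcal/mol.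

Which barriers stand behind these two shifts? Side by side, the barrier in electronic energy above the separated molecules in the gas phase, always with the saddle point and the minima on both sides as optimised at B3LYP-D3(BJ)/def2-SVP, comes to 12.8 kcal/mol at B3LYP-D3(BJ)/def2-SVP, 16.8 kcal/mol at M06-2X/6-311+G(d,p) and 18.8 kcal/mol at ωB97X-D/6-311+G(d,p).

What does the ring closure give back once both new bonds are made? The geometry's own level yields a reaction energy in electronic energy between the separate, relaxed molecules of the two sides at B3LYP-D3(BJ)/def2-SVP in the gas phase that comes to -40.4 kcal/mol. The single points on the same structures lead to a reaction energy in electronic energy between the separate, relaxed molecules of the two sides at M06-2X/6-311+G(d,p)//B3LYP-D3(BJ)/def2-SVP in the gas phase that comes to -42.0 kcal/mol. The remaining level has a reaction energy in electronic energy between the separate, relaxed molecules of the two sides at ωB97X-D/6-311+G(d,p)//B3LYP-D3(BJ)/def2-SVP in the gas phase that comes to -42.6 kcal/mol.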